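Which bonds change in the step `CC(=O)Oc1cccc([C:6]#[N+:5][S-:7])c1.Br[C:3]#[CH:8]>>CC(=O)Oc1cccc(-[c:6]2[n:5][s:7][cH:8][c:3]2Br)c1`, and how high is its barrier in two kinds of calculation?

As drawn, from left to right, this step is a 1,3-dipolar cycloaddition of a nitrile sulfide to an alkyne.

In the nitrile sulfide `CC(=O)Oc1cccc([C:6]#[N+:5][S-:7])c1`, C6 bears a benzene ring and shares a triple bond with N5, which carries a formal positive charge. N5 also bears S7, which carries a formal negative charge and has no further substituent. The benzene ring holds a second group, an acetate ester attached through its oxygen, at the position meta to C6: one ring carbon stands between the two substituted ring carbons. In the alkyne `[CH:8]#[C:3]Br`, C3 bears a bromine atom, C8 bears a hydrogen atom, and the two carbons share a triple bond. The chain C6, N5, S7 has C6 and S7 as its ends, and these two ends are the atoms that meet the alkyne.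

Two bonds form: C6-C3 joins the carbon bearing the benzene ring to the carbon bearing bromine, and S7-C8 joins the sulfur to the carbon bearing hydrogen. No bond breaks in the step as drawn. C6-N5 is drawn as a triple bond in the reactant and as a ring bond in the product, and C3-C8 likewise. The product, `CC(=O)Oc1cccc(-[c:6]2[n:5][s:7][cH:8][c:3]2Br)c1`, holds a new five-membered ring of three carbons, one nitrogen and one sulfur, with no formal charge on any atom. In that ring N5 and S7 carry no substituent, while C6 bears the benzene ring, C3 bromine and C8 hydrogen.

Both barriers are electronic energies in the gas phase, counted from the separated molecules, on geometries from B3LYP-D3(BJ)/def2-SVP. Between B3LYP/def2-SVP and B3LYP-D3(BJ)/def2-SVP this step's barrier moves by -8.5 kcal/mol: from 16.2 kcal/mol to 7.7 kcal/mol. Eight of ten of the 298 steps of its class computed alike show a move between -10.0 kcal/mol and -6.1 kcal/mol, with a median of -8.1 kcal/mol: this step lies inside that span. The barrier at B3LYP/def2-SVP with the class's median added came within 2.0 kcal/mol of the barrier at B3LYP-D3(BJ)/def2-SVP in eight of ten or more of these steps: allow for as much on a next step of the class. Held against this step: the sum, 8.1 kcal/mol, lies 0.4 kcal/mol from the barrier at B3LYP-D3(BJ)/def2-SVP, 7.7 kcal/mol: inside the allowance.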